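`O=[C:8]1[CH2:6][CH:4](OC(F)(F)F)[CH2:5]1`

The bonds at issue are C6-C4 and C5-C8, in the reaction `O=[C:8]1[CH2:6][CH:4](OC(F)(F)F)[CH2:5]1>>O=[C:8]=[CH2:6].FC(F)(F)O[CH:4]=[CH2:5]`.

As drawn, from left to right, this step is a [2+2] cycloreversion of a cyclobutanone to a ketene and an alkene.

What is the reactant? It is `O=[C:8]1[CH2:6][CH:4](OC(F)(F)F)[CH2:5]1`, a ring of four carbon atoms, running C8, C6, C4, C5 and back to C8. C8 is the carbonyl carbon. C6 and C5 are the two methylene carbons, each bonded to C8 and to C4. C4 bears one hydrogen and a trifluoromethoxy group, attached through its oxygen.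

Which bonds are lost? C6-C4 and C5-C8 break. These two share no atom, so the ring opens into two pieces of two carbons each: C8 with C6, and C4 with C5.

What is new in the pieces? No bond forms between atoms that are unbonded in the reactant. C6-C8 rises to a double bond, giving the ketene `[CH2:6]=[C:8]=O`, in which C8 now has two double bonds, one to oxygen and one to C6. C4-C5 rises to a double bond, giving the alkene `[CH2:5]=[CH:4]OC(F)(F)F`, with the trifluoromethoxy group on C4 and a methylene end at C5.

Counted from the reactant at its lowest located minimum: electronic energies, gas phase, geometries from B3LYP-D3(BJ)/def2-SVP throughout. This step's barrier reads 51.1 kcal/mol at B3LYP/def2-SVP and 50.6 kcal/mol at B3LYP-D3(BJ)/def2-SVP, a move by -0.5 kcal/mol. The moves of 53 steps computed alike in its class have the median -0.7 kcal/mol; between -1.2 kcal/mol and -0.3 kcal/mol fall eight of ten moves: this step lies inside that span. An estimate for a next step of the class computed alike: its barrier at B3LYP/def2-SVP and the class's median on top, 0.5 kcal/mol either way, for the barrier at B3LYP-D3(BJ)/def2-SVP; eight of ten or more of the counted steps bear that out. If nothing is added, this step's barrier at B3LYP/def2-SVP is 0.5 kcal/mol off the one at B3LYP-D3(BJ)/def2-SVP; the class's median added gives a sum of 50.4 kcal/mol, 0.2 kcal/mol away: within the allowance. This step is one of the 53 steps counted.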